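I begin with the rings of `C[CH:5](C)[C:4]([NH:3][c:1]1c2c(nc(N)n1)nc(-c1ccccc1)c(-c1ccccc1)n2)=[O:6]`, compound P. I see a pair of fused aromatic rings, and each ring holds nitrogen atoms. An amino group and C1 sit on the same ring. A pair of phenyl rings sits on the other ring, each joined by a single bond. Now `C1c2c(Cc3nnc(S)n3N)[c:9]([NH:11][C:10](=[O:8])[CH2:7][Cl:13])sc2CCC1`, compound Q. I see a thiophene ring fused to a saturated carbon ring. A methylene bridge leaves the thiophene carbon beside C9 and ends on a triazole ring. That triazole carries a thiol group on a carbon and an amino group on a ring nitrogen. Each shows a rotation around the carbon-nitrogen bond in an N-aryl amide. I check what is alike: in both, a carbonyl carbon meets a nitrogen that bears a hydrogen and an aromatic ring carbon. A neural network potential named OrbMol v2 yielded the structures and energies. Now I check what differs. In compound P, C4 carries C5, which bears a pair of methyl groups, and N3 sits on the fused ring system. In compound Q, C10 carries C7, a methylene bearing Cl13, and N11 sits on the thiophene ring.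

I take compound P first. The side of O6 of compound P is held by C1 in the starting form and by H3 in the final form. C4-N3 of compound P goes from 1.39 Å in the starting form to 1.46 Å at the top of the barrier and to 1.40 Å in the final form. A turn about C5-C4 of compound P comes with the motion, and the group joined through N3-C1 of compound P turns as well. Numbers mean gas-phase electronic energy, counted from the first minimum. I write down a barrier of 5.4 kcal/mol for compound P. A single starting conformer stands behind each barrier. The second minimum of compound P sits 1.2 kcal/mol above the first.

Now I follow the thiophene amide. The side of O8 of compound Q is held by C9 in the starting form and by H11 in the final form. C10-N11 of compound Q is 1.36 Å in the starting form, 1.44 Å at the top of the barrier and 1.37 Å in the final form. In the starting form the torsion O8-C10-N11-H11 of compound Q is about 170°, at the top of the barrier 67°, in the final form about 5°. The dihedral angle O8-C10-N11-C9 of compound Q moves from about 5° through -66° at the top of the barrier to about 170°. At the top of the barrier both groups on N11 of compound Q lean toward O8, one on each face of the carbonyl plane. At the top of the barrier the angle sum at N11 of compound Q comes to about 340°; it is 359° in the starting form and 358° in the final form. C9-N11 of compound Q turns as well on the way, and the group joined through C10-C7 of compound Q turns as well. C10-C7 of compound Q is 1.52 Å in the starting form, 1.51 Å at the top of the barrier and 1.52 Å in the final form. In the starting form the torsion angle N11-C10-C7-Cl13 of compound Q is about 155°, at the top of the barrier -179°, in the final form about -90°. This motion gives a 17.8 kcal/mol barrier for compound Q. The end of compound Q lies 3.8 kcal/mol above the start. I also note a barrier of 14.0 kcal/mol for the way back of compound Q.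

I set the pair together. The barrier of compound Q is 12.4 kcal/mol higher than that of compound P. I look again at the drawings, at the methyl pair on C5 and at Cl13 on C7. These are different molecules, so a gap in barrier need not come from the axis alone. I add a note on the paths. A single way over the top was located for each molecule, and more may exist. I add a last note on where my numbers come from. OrbMol v2 imitates ωB97M-V/def2-TZVPD.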